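`CC(C)/[CH:8]=[S+:5]/[O-:9].Fc1cccc([CH:1]=[CH2:6])c1>>CC(C)[C@@H:8]1[S:5][O:9][C@H:1](c2cccc(F)c2)[CH2:6]1`

`CC(C)/[CH:8]=[S+:5]/[O-:9].C1CC1[CH:1]=[CH2:6]>>CC(C)[C@@H:8]1[S:5][O:9][C@H:1](C2CC2)[CH2:6]1`

Read from left to right, both reactions drawn here are of one class: each is a 1,3-dipolar cycloaddition of a sulfine (a thiocarbonyl oxide) to an alkene.

The single change between the two structures is the group on C1: a 3-fluorophenyl group in the 3-fluorophenyl member, a cyclopropyl group in the cyclopropyl member. The 3-fluorophenyl group is a benzene ring bonded to C1 through one ring carbon, with its fluorine on the ring position meta to that carbon; the cyclopropyl group is a ring of three carbons, bonded to C1 through one of them. The sulfine is one and the same molecule in both members: C8 bears an isopropyl group and a hydrogen and is double-bonded to S5, which carries a formal positive charge, while the attached O9 carries a formal negative charge. The alkene of each member has C6 as its unsubstituted methylene end and C1 as the carbon that bears the group. In both reactions two bonds form, C8-C6 and O9-C1, and no bond breaks as drawn; C8-S5 drops to a single bond, and C6-C1 drops to a single bond. The changed group sits directly on a reacting atom: C1 is one end of the new O9-C1 bond. Each product is a saturated five-membered ring of C8, S5, O9, C1 and C6, in which sulfur and oxygen are neighbours. C8 keeps its isopropyl group and C1 the group of its member, and both carbons are stereocentres as drawn.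

For either member a barrier is the height above the separated molecules; every barrier below is computed at B3LYP-D3(BJ)/def2-SVP in the gas phase; the geometries come from B3LYP-D3(BJ)/def2-SVP for both kinds of energy, the harmonic frequencies from the same level; no lower barrier is named where the two lie within 1.0 kcal/mol; a zero-point-corrected energy holds the electronic energy and the zero-point energy of the harmonic vibrations. The members are compared by their endo transition states, and the exo ones are left out.

In electronic energy the barrier is 4.0 kcal/mol for the 3-fluorophenyl member and 8.1 kcal/mol for the cyclopropyl member; the 3-fluorophenyl member's is the lower by 4.1 kcal/mol.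

In the zero-point-corrected energy, the 3-fluorophenyl member has a barrier of 5.4 kcal/mol and the cyclopropyl member one of 9.8 kcal/mol; the 3-fluorophenyl member's is the lower by 4.4 kcal/mol.

The 3-fluorophenyl member's barrier moves by +1.4 kcal/mol from electronic energy to the zero-point-corrected energy, the cyclopropyl member's by +1.7 kcal/mol; the gap between the two, counted as the cyclopropyl member's barrier less the 3-fluorophenyl member's, changes from +4.1 kcal/mol to +4.4 kcal/mol, by 0.3 kcal/mol.

For the 436 pairs counted in this class, which 356 reactions make up, the sizes of the moves have these medians: 1.5 kcal/mol for a barrier, 0.1 kcal/mol for a gap; for eight of ten gaps the move is 0.3 kcal/mol or less; of the 297 pairs whose gap is called in electronic energy, the order is kept in the zero-point-corrected energy by 288, turned round by none and too close to call for 9; this pair is one of those counted.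

When a further pair of the class is taken up, the gap in electronic energy stands for the gap in the zero-point-corrected energy, give or take 0.3 kcal/mol in eight cases of ten; against a gap's 0.1 kcal/mol, a barrier's own median move is 1.5 kcal/mol: twice as much or more; what is counted is how the change of the kind of energy carries through a pair, not the error of the harmonic treatment.

This pair's gap moves by 0.3 kcal/mol, within the 0.3 kcal/mol that eight of ten keep; the 3-fluorophenyl member has the lower barrier in electronic energy and in the zero-point-corrected energy alike: the order holds.

How often such an estimate holds was counted on some computed cases of the class; for further cases it may hold less often.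

The def2-SVP basis is too small for the bonds of oxidised sulfur. Outside that comparison, on the same geometries, the more reliable ωB97M-V/def2-TZVP gives electronic barriers of 15.7 kcal/mol for the 3-fluorophenyl member and 20.1 kcal/mol for the cyclopropyl member.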